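`CC(C)(C)[C:1]1=[CH:7][CH2:6][N:9]=[N:3][CH2:5]1`

A tert-butyl group sits on C1 of the six-membered ring on the left of `CC(C)(C)[C:1]1=[CH:7][CH2:6][N:9]=[N:3][CH2:5]1>>CC(C)(C)[C:1]([CH:7]=[CH2:6])=[CH2:5].[N:9]#[N:3]`. As drawn, from left to right, this step is a retro-Diels-Alder loss of dinitrogen from a 3,6-dihydropyridazine to a diene. The reactant `CC(C)(C)[C:1]1=[CH:7][CH2:6][N:9]=[N:3][CH2:5]1` carries its carbon-carbon double bond between C1 and C7, and C7 bears one hydrogen. The ring nitrogens N3 and N9 are joined by a double bond. Each nitrogen is bonded to a methylene carbon: N3 to C5 and N9 to C6. C5 is attached to C1 and C6 to C7, and these two methylene carbons carry hydrogens alone. C6-N9 breaks and C5-N3 breaks, and N3 and N9 leave as dinitrogen `[N:9]#[N:3]`. N3-N9 rises to a triple bond. C1-C5 rises to a double bond, C6-C7 rises to a double bond, and C7-C1 drops to a single bond. The product `[CH2:6]=[CH:7][C:1](=[CH2:5])C(C)(C)C` is a diene whose four-carbon chain runs C5, C1, C7, C6, with methylene ends at C5 and C6. The structures are the gas-phase ones throughout, and a solvent model is laid on them in single-point calculations; barriers are told in electronic energy, at B3LYP-D3(BJ)/def2-SVP; a barrier is counted from the reactant at its lowest located minimum. This step's barrier is 13.3 kcal/mol in a conductor-like polarizable continuum model of acetonitrile and 14.1 kcal/mol in the SMD (solvation model based on density) continuum model of acetonitrile, and the shift is +0.8 kcal/mol. In the class as counted, 345 steps, a median shift of +0.7 kcal/mol is found, and a span of +0.5 kcal/mol to +0.9 kcal/mol for eight of ten; this step, itself counted, lies within that span. As for a further step of this class, the barrier in the SMD model of acetonitrile is estimated as the one in the conductor-like model of acetonitrile plus 0.7 kcal/mol; that estimate has a margin of 0.2 kcal/mol (so far does the span reach from its median); the margin takes up the spread of the shift: how near a continuum model comes to a real solvent is another matter. Taking this step as the case, 13.3 kcal/mol plus 0.7 kcal/mol is 14.0 kcal/mol, while the SMD model of acetonitrile gives 14.1 kcal/mol, so that 0.1 kcal/mol lies between the two, inside the margin; the barrier in the conductor-like model of acetonitrile, left as it is, lies 0.8 kcal/mol from the value computed in the SMD model of acetonitrile.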